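A: Begin with what the forecaster had in hand: the reactant `[H]/N=C\[C:7]([C:9]#N)(/[CH:2]=[N:3]/[H])[NH2:6]`, the product `[H]/N=C\[C:7]([CH:2]([C:9]#N)[NH2:3])=[N:6]/[H]`, the bonds that change, the method and the medium. No energy, no length and no bond order from the calculation was in view.

B: Then read the drawing to me.

A: C7 is a quaternary carbon. It bears the amino nitrogen N6, the cyano carbon C9, the imine carbon C2 and a second imine arm that takes no part. In the product the cyano group stands on C2, N3 has become an amino nitrogen, and N6 is an imine nitrogen on C7.

B: In bonds, please.

A: C7-C9 breaks and C2-C9 forms. N6-H6 breaks and N3-H6 forms. C7-N6 rises to a double bond and C2-N3 drops to a single bond.

B: How did the forecaster get from there to a barrier?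

A: The forecaster pictured the amino lone pair on N6 pushing the cyano group off C7 toward the neighbouring carbon. It reasoned that the cyano carbon could carry charge on the way, and that the amino group would steady the positive character growing at C7. The forecaster thought the proton passing between the two nitrogens would ease the shift, but it expected that transfer to be costly in its own right. For a neutral closed-shell molecule with no medium around it, the climb was expected to exceed that of a plain proton tautomerism.

B: And the geometry?

A: The forecaster expected C9 to bridge C7 and C2 roughly evenly. It reasoned that C9 would stay a little closer to C7, since the amino group should assist the departure while the new bond should trail. With making and breaking expected to run to like extents, the forecaster judged that the transition state would be central.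

B: Now the calculation. What is the arrangement at the saddle point?

A: There the reacting atoms form a ring of six atoms. The cyano carbon comes next. The optimised saddle point shows a C2-C9 distance of 2.18 Å at the transition state, against a C2-C9 distance of 1.49 Å at the product end of the path. On that new bond, the blind forecast of 2.15 Å for C2-C9 at the transition state came out 0.03 Å too short, which counts as a hit.

B: And the bond that C9 gives up?

A: It starts from a C7-C9 distance of 1.48 Å at the reactant end of the path, and the saddle point has a C7-C9 distance of 1.81 Å at the transition state. The forecast of 2.05 Å for C7-C9 came out 0.24 Å too long.

B: Where is the proton?

A: The same structure has an N3-H6 distance of 1.08 Å and an N6-H6 distance of 1.70 Å.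

B: Distances are one measure. What do the bond orders say?

A: A convention is needed here: by bond order is meant the Wiberg bond order in the IAO basis, by charge the IAO charge, at B3LYP-D3(BJ)/def2-SVP. For the proton pair, N6-H6 has covered 80% of the way to its product bond order at the transition state, and N3-H6 has covered 77% of the way to its product bond order. For the carbon pair, C7-C9 has covered 48% of the way to its product bond order, while C2-C9 has covered 18% of the way to its product bond order. In this pair breaking has run further than making, whereas the forecaster expected like extents.

B: Does the path keep these apart in sequence?

A: Along the path the bonds change in one stage. Within it, along the path N6-H6 and N3-H6 change together, and along the path C7-C9 changes before C2-C9.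

B: Taken over all four bonds, where does the saddle point stand?

A: On average the four forming and breaking bonds stand at 56% of their change in bond order at the transition state, and the calculation attaches a synchronicity of 0.73 at the transition state. Regarding its position, the blind forecast that the transition state would be central holds: the transition state is central.

B: Do the charges move on C9 and C7?

A: C9 goes from a charge of 0.10 e on C9 at the reactant end of the path to a charge of -0.07 e on C9 at the transition state. C7 goes from a charge of 0.06 e on C7 at the reactant end of the path to a charge of 0.14 e on C7 at the transition state.

B: Then the energies. State the convention.

A: It is this: unless something else is named, an energy here is an electronic energy at ωB97M-V/def2-TZVP on geometries from B3LYP-D3(BJ)/def2-SVP in the gas phase, and a barrier is counted from the minimum at the reactant end of the path. The two ends of the path are separated by a 1.0 kcal/mol reaction energy in electronic energy between the minima at the two ends of the path at ωB97M-V/def2-TZVP//B3LYP-D3(BJ)/def2-SVP in the gas phase.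

B: How high is the climb, and does the method matter?

A: The geometry level itself yields a barrier of 50.6 kcal/mol in electronic energy above the minimum at the reactant end of the path at B3LYP-D3(BJ)/def2-SVP in the gas phase. A second functional returns a barrier of 53.1 kcal/mol in electronic energy above the minimum at the reactant end of the path at M06-2X/def2-TZVP//B3LYP-D3(BJ)/def2-SVP in the gas phase. The reference method has a barrier of 53.3 kcal/mol in electronic energy above the minimum at the reactant end of the path at ωB97M-V/def2-TZVP//B3LYP-D3(BJ)/def2-SVP in the gas phase.

B: And set against that?

A: The blind forecast of 40.0 kcal/mol for the barrier in electronic energy above the minimum at the reactant end of the path at ωB97M-V/def2-TZVP//B3LYP-D3(BJ)/def2-SVP in the gas phase came out 13.3 kcal/mol too low.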